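`C[C:7](C#N)=[N+:9]=[N-:4].N#C[C:1]#[CH:2]>>C[C@@:7]1(C#N)[N:9]=[N:4][C:1](C#N)=[CH:2]1`

`C[C:7](C#N)=[N+:9]=[N-:4].Cl[C:1]#[CH:2]>>C[C@@:7]1(C#N)[N:9]=[N:4][C:1](Cl)=[CH:2]1`

The two reactions shown share their class: either one, taken from left to right as drawn, is a 1,3-dipolar cycloaddition of a diazo compound to an alkyne.

The cyano member and the chloro member start from the same diazo compound, `C[C:7](C#N)=[N+:9]=[N-:4]`, in which C7 carries a methyl group and a cyano group and is joined through N9 to the terminal N4. The partner on the left-hand side is a terminal alkyne with hydrogen on C2: `[CH:2]#[C:1]C#N` in the cyano member and `[CH:2]#[C:1]Cl` in the chloro member. The right-hand side of each reaction is a single molecule, `C[C@:7]1(C#N)[CH:2]=[C:1](C#N)[N:4]=[N:9]1` in the cyano member and `C[C@:7]1(C#N)[CH:2]=[C:1](Cl)[N:4]=[N:9]1` in the chloro member, with a ring of five atoms that runs C7, N9, N4, C1, C2. Two bonds form in both reactions, C7-C2 and N4-C1, and no link between two atoms is gone. C7-N9 drops to a single bond, and C1-C2, a triple bond on the left-hand side, is a double bond on the right-hand side. The one group changed is the substituent on C1: a cyano group in the cyano member, a chlorine atom in the chloro member. On both sides of each reaction it sits directly on C1, an atom of the new bond N4-C1. The cyano group on C7 belongs to both members and is not the group that varies.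

The reaction energies compared are electronic ones, for the gas phase; a difference of 1.0 kcal/mol or less is too close to call; above that, the lower reaction energy is the more negative or less positive one; at neither level is a structure relaxed again: reactants and products stand as optimised at B3LYP-D3(BJ)/def2-SVP; right-hand side less left-hand side, taken between the separate, relaxed molecules of the two sides: that is either member's reaction energy.

The cyano member has a reaction energy of -44.2 kcal/mol at M06-2X/def2-TZVP, the chloro member one of -50.9 kcal/mol; the two differ by 6.7 kcal/mol, with the chloro member the lower.

The cyano member's reaction energy at ωB97M-V/def2-TZVP amounts to -49.9 kcal/mol, the chloro member's to -56.7 kcal/mol: the chloro member is lower in reaction energy by 6.8 kcal/mol.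

Subtracting the cyano member's reaction energy from the chloro member's gives the energy of a formal exchange: the chloro member's reaction forwards, the cyano member's backwards.

As the level changes, the cyano member's reaction energy shifts by -5.7 kcal/mol, the chloro member's by -5.8 kcal/mol: the difference goes from -6.7 kcal/mol to -6.8 kcal/mol, a change of 0.1 kcal/mol.

From 315 reactions of this class 329 pairs were formed and counted: the median shift of a reaction energy is 5.1 kcal/mol in size, the median change of a difference 0.4 kcal/mol; eight in ten differences change by 0.7 kcal/mol or less; of 261 pairs with a lower member at M06-2X/def2-TZVP, that member is still the lower at ωB97M-V/def2-TZVP in 254, the other one in none, and the call is too close in 7; that count includes this pair.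

In the case of one more pair from this class, take the difference at ωB97M-V/def2-TZVP to be its value at M06-2X/def2-TZVP: within 0.7 kcal/mol of that value eight times out of ten; the ranking is kept in 254 of 261 ranked pairs; one reaction energy alone shifts by 5.1 kcal/mol in the median, at least double the 0.4 kcal/mol of a difference; agreement between the two settings is counted; the accuracy of either level is a separate matter.

For this pair the rule is off by 0.1 kcal/mol, a miss within the 0.7 kcal/mol that covers eight pairs in ten; the chloro member stays the lower member, at M06-2X/def2-TZVP and at ωB97M-V/def2-TZVP.

How often such an estimate holds was counted on some computed cases of the class; for further cases it may hold less often.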